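Which bonds have to be made and broken in `N#C[C:1]1=[C:4](C#N)[C@@H:9]2[CH2:3][CH2:6][C@H:7]1[CH:10]=[C:11]2c1ncco1>>N#C[c:1]1[c:4](C#N)[cH:9][c:11](-c2ncco2)[cH:10][cH:7]1.[CH2:3]=[CH2:6]`? As drawn, from left to right, this step is a retro-Diels-Alder loss of an alkene from a bicyclooctadiene to an arene. Two bonds break, C9-C3 and C7-C6, and every other change is one of bond order between atoms already bonded to each other.

The reactant, `N#C[C:4]1=[C:1](C#N)[C@@H:7]2[CH:10]=[C:11](c3ncco3)[C@H:9]1[CH2:3][CH2:6]2`, has a bicyclic core with C7 and C9 as bridgeheads, each bearing one hydrogen. Three two-carbon bridges join them, and any two of the bridges make up a six-membered ring, giving three such rings in the core. One bridge is the double bond between C1 and C4, with a cyano group on each carbon; C1 is attached to C7 and C4 to C9. Another is the double bond between C10 and C11, where C10 is attached to C7 and bears hydrogen, while C11 is attached to C9 and bears an oxazole ring, linked through the ring carbon that stands between oxygen and nitrogen. The third bridge is saturated: two methylene carbons, C3 on C9 and C6 on C7. The two bonds that break are thus distinct as drawn. C9 has the oxazole-bearing C11 as a neighbour, and C7 has the hydrogen-bearing C10.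

Ethene, `[CH2:3]=[CH2:6]`, leaves from the saturated bridge, and C6-C3 rises to a double bond. The remaining six carbons make up the new arene ring of `N#C[c:1]1[cH:7][cH:10][c:11](-c2ncco2)[cH:9][c:4]1C#N`, in which C9-C4, C9-C11, C1-C7 and C7-C10 gain double-bond character, while C4-C1 and C10-C11, drawn as double bonds in the reactant, are now ring bonds of the arene. The two cyano groups stand on adjacent ring carbons, and C7, C9 and C10 each keep their hydrogen.

On geometries from B3LYP-D3(BJ)/def2-SVP throughout: electronic energies in the gas phase, with barriers from the reactant at its lowest located minimum. This step's barrier reads 31.0 kcal/mol at B3LYP-D3(BJ)/def2-SVP and 28.4 kcal/mol at B3LYP-D3(BJ)/def2-TZVP, a move by -2.6 kcal/mol. In its class, 112 steps computed alike, the same change comes to -2.5 kcal/mol in the median and to between -2.8 kcal/mol and -2.1 kcal/mol in eight of ten: this step lies inside that span. What to allow for on a next step of this class computed alike: 0.4 kcal/mol around the barrier at B3LYP-D3(BJ)/def2-SVP with the class's median added, as in eight of ten or more of these steps. For this step too the sum came within the allowance: 28.5 kcal/mol, 0.1 kcal/mol from its barrier at B3LYP-D3(BJ)/def2-TZVP; without the median added the miss is 2.6 kcal/mol; this step is one of the 112 steps counted. This step's barrier is better taken from ωB97M-V/def2-TZVP, which on the same geometries gives 36.9 kcal/mol.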